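`COC(=O)[C:2]1=[C:5](Cl)[O:3][C:8](=[O:1])[C:9]1=[O:6]>>COC(=O)[C:2]([C:5](Cl)=[O:3])=[C:9]=[O:6].[C-:8]#[O+:1]`

`COC(=O)[C:2]1=[C:5](OC(C)=O)[O:3][C:8](=[O:1])[C:9]1=[O:6]>>COC(=O)[C:2]([C:5](OC(C)=O)=[O:3])=[C:9]=[O:6].[C-:8]#[O+:1]`

The pair shown is made of two reactions of a single class: each time, from left to right as drawn, a loss of carbon monoxide from a furan-2,3-dione to an alpha-oxoketene.

The two structures differ at one position: C5 carries a chlorine atom in the chloro member and an acetoxy group in the acetoxy member. The left-hand side of each reaction is one molecule built on a five-membered ring of four carbon atoms and one oxygen atom. Around that ring stand C2, C5, O3, C8 and C9, and C9 is bonded back to C2. C2 and C5 share the ring's carbon-carbon double bond, C8 bears O1 as a carbonyl oxygen, C9 bears O6 in the same way, and C2 carries the methyl ester group. The right-hand side of each reaction holds two molecules and no ring: carbon monoxide, made up of C8 and O1, and an alpha-oxoketene, in which C2 is bonded to the ketene carbon C9, the carbonyl carbon C5 and the methyl ester group. Two bonds of the left-hand side are gone: O3-C8 and C8-C9 break. C2-C5 drops to a single bond. O3-C5 rises to a double bond, C9-C2 rises to a double bond, and C8-O1 rises to a triple bond. The changed group stands directly on C5, an atom whose bonds change. On the left-hand side C5 is the ring carbon next to O3; on the right-hand side it is the carbon of the carbonyl group that contains O3, and the carbon monoxide molecule holds no part of the group.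

Structures are not part of the comparison: reactants and products are the gas-phase ones in both media; neither the kind of energy nor the level changes: each number is an electronic reaction energy at B3LYP-D3(BJ)/def2-SVP; both reaction energies are defined alike: the difference between the separate, relaxed molecules of the two sides, with the left-hand side subtracted; reaction energies are ranked with their signs, the more negative being the lower, and not ranked at 1.0 kcal/mol or less apart.

In the gas phase, 6.5 kcal/mol is computed as the reaction energy of the chloro member, 11.4 kcal/mol as that of the acetoxy member; the chloro member's reaction energy is the lower of the two, by 4.9 kcal/mol.

In a conductor-like polarizable continuum model of toluene the reaction energy of the chloro member is 7.2 kcal/mol and that of the acetoxy member 12.3 kcal/mol; the chloro member's reaction energy is the lower of the two, by 5.1 kcal/mol.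

On paper, the acetoxy member's reaction forwards and the chloro member's backwards add up to an exchange, whose energy is the acetoxy member's reaction energy less the chloro member's.

The step from the gas phase to the conductor-like model of toluene changes the reaction energy of the chloro member by +0.7 kcal/mol and that of the acetoxy member by +0.9 kcal/mol; the difference was +4.9 kcal/mol and becomes +5.1 kcal/mol: a change of 0.2 kcal/mol.

For 387 counted pairs from 281 reactions of the class, by size, reaction energies shift by 1.0 kcal/mol in the median and differences change by 0.2 kcal/mol; eight in ten differences change by no more than 0.5 kcal/mol; 227 pairs can be ranked in the gas phase, and in the conductor-like model of toluene the ranking is unchanged in 221, reversed in none and lost, as too close, in 6; this pair was itself counted for the class.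

Looking ahead to the next pair of this class, the difference in the gas phase serves as the estimate in the conductor-like model of toluene, to within 0.5 kcal/mol eight times out of ten; in 221 of the 227 ranked pairs the lower member stays the same; one reaction energy alone shifts by 1.0 kcal/mol in the median, at least double the 0.2 kcal/mol of a difference; the accuracy of the continuum model is not what these counts test.

For this pair the rule is off by 0.2 kcal/mol, a miss within the 0.5 kcal/mol that covers eight pairs in ten; the ranking is the same both times: the chloro member lies lower in the gas phase and in the conductor-like model of toluene.

How often such an estimate holds was counted on some computed cases of the class; for further cases it may hold less often.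

With the geometries unchanged, a better level, ωB97M-V/def2-TZVP, gives gas-phase reaction energies of +1.7 kcal/mol for the chloro member and +3.9 kcal/mol for the acetoxy member.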